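A: In `CN(C)CC[N:1](C(=O)c1nc2cc(Cl)ccc2[nH]1)[CH3:9].O=C1c2ccccc2C(=O)[N:7]1[O:8]>>CN(C)CC[N:1](C(=O)c1nc2cc(Cl)ccc2[nH]1)[CH2:9].O=C1c2ccccc2C(=O)[N:7]1[OH:8]`, H9-O8 has to form and C9-H9 has to break.

B: Where does H9 sit in the substrate?

A: On C9, the methyl carbon attached to the amide nitrogen N1. N1 also carries the carbonyl group on the chlorinated fused ring system, and the chain to the dimethylamino nitrogen.

B: That dimethylamino nitrogen has methyl groups of its own, and the ring nitrogen carries a hydrogen. Which hydrogen does the drawn step take?

A: The drawn step takes H9 from C9. The groups you name look the same on both sides.

B: And the partner?

A: The phthalimide oxyl. O8 carries the unpaired electron and is bonded to N7, which stands between two carbonyl groups. In the product O8 bears the former H9, and C9 is a radical carbon beside N1.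

B: What kind of step are we looking at?

A: The drawing shows a hydrogen atom transfer to the phthalimide N-oxyl radical.

B: At the saddle point, is H9 closer to C9 or to O8?

A: The optimised structure shows H9-O8 measuring 1.26 Å and C9-H9 at 1.29 Å at the saddle.

B: What are those two distances in the molecules on either side?

A: The reactant shows C9-H9 at 1.08 Å at the start of the path, and the product shows an H9-O8 separation of 0.98 Å at the path's end.

B: N1 is bonded to C9 and N7 to O8. Both bonds are drawn single on each side. Do their lengths stay put?

A: For N1-C9 the calculation gives N1-C9 at 1.46 Å in the path's first minimum, an N1-C9 distance of 1.40 Å at the transition state and an N1-C9 distance of 1.37 Å at the path's end.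

B: And N7-O8?

A: That bond comes out with N7-O8 at 1.25 Å at the reactant end of the path, an N7-O8 distance of 1.33 Å at the transition state and an N7-O8 distance of 1.36 Å at the path's end.

B: Now the energy. What does it cost to reach that transition state?

A: For what comes next, gas-phase free energy (low modes after Grimme, 1 atm and 298 K) is meant, measured from the partners' complex. Energies and geometries come from OrbMol v2, a neural network potential. The potential imitates ωB97M-V/def2-TZVPD. A small network taught on like steps at the potential's target DFT level adjusted the electronic energies and left the geometries unchanged. The substrate and the phthalimide oxyl face an activation barrier of 18.5 kcal/mol. The barrier counts from a single arrangement and conformer of the partners, and a lower one is not ruled out.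

B: And where does the step finish?

A: The step closes with a reaction energy of 8.1 kcal/mol between the path's two minima, where the products stay together as one complex. Thermal terms come from the uncorrected potential.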